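Read from `C[CH:1]=[N+:8]=[N-:9].c1cc(C[C:4]#[CH:6])co1>>C[C@@H:1]1[N:8]=[N:9][C:4](Cc2ccoc2)=[CH:6]1`, the bonds that have to be made are C1-C6 and N9-C4.

The step drawn here, read from left to right, is a 1,3-dipolar cycloaddition of a diazo compound to an alkyne.

What stands on the left? The diazo compound `C[CH:1]=[N+:8]=[N-:9]` is a chain of C1, N8 and N9, with a formal plus charge on N8 and a formal minus charge on N9. C1 carries a methyl group and one hydrogen.

And its partner? In `[CH:6]#[C:4]Cc1ccoc1`, a triple bond joins C4 and C6. C6 is the terminal carbon and carries one hydrogen. C4 carries a methylene group, which links it to a furan ring at a ring carbon that is not bonded to the oxygen.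

What stands on the right? The product `C[C@H:1]1[CH:6]=[C:4](Cc2ccoc2)[N:9]=[N:8]1` holds a ring of five atoms: C1, N8, N9, C4 and C6. It carries no formal charges, and C1 is a stereocentre.

Which bonds are broken? No pair of bonded atoms comes apart. C1-N8 drops to a single bond, and C6-C4 drops to a double bond.

What sits at the new bonds? C1-C6 joins the carbon bearing the methyl group to the carbon bearing the hydrogen. N9-C4 joins the end nitrogen to the carbon bearing the methylene group.

The comparison is of electronic energies in the gas phase; the geometries come from B3LYP-D3(BJ)/def2-SVP and stay the same at both levels; each reaction energy is taken between the separate, relaxed molecules of the two sides. The reaction energy of this step is -58.1 kcal/mol at B3LYP-D3(BJ)/def2-SVP, -53.4 kcal/mol at B3LYP-D3(BJ)/def2-TZVP, a shift of +4.7 kcal/mol. Over 479 counted steps of this class, the same change of level shifts the reaction energy by +5.4 kcal/mol in the median, by +4.5 kcal/mol to +7.5 kcal/mol in eight of ten; this step, one of those counted, lies inside that span. On a further step of the class, the estimate of the reaction energy at B3LYP-D3(BJ)/def2-TZVP is the value at B3LYP-D3(BJ)/def2-SVP plus 5.4 kcal/mol, allowing 2.1 kcal/mol, that span's farthest reach from its median; it is the shift's spread that the margin measures: how near either level comes to the true value is another matter. This step by the rule: -58.1 kcal/mol plus 5.4 kcal/mol comes to -52.7 kcal/mol, where B3LYP-D3(BJ)/def2-TZVP gives -53.4 kcal/mol; the difference, 0.7 kcal/mol, is inside the margin.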